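Start with what the drawing can be trusted for. The reactant `C[C:7]1=[C:1](CC(C)C)[CH2:3][S:2](=O)(=O)[CH2:9]1` is a five-membered ring that holds a sulfone group. C1 carries an isobutyl group and C7 carries a methyl group, and these two carbons share the ring double bond. C3 and C9 are methylene carbons, and each of them is bonded to S2, which bears two oxygen atoms. C3 is the neighbour of C1, the isobutyl carbon. C9 is the neighbour of C7, the methyl carbon. Neither alkyl group stands on C3 or C9.

The products are the diene `[CH2:9]=[C:7](C)[C:1](=[CH2:3])CC(C)C` and sulfur dioxide, `O=[S:2]=O`. C3-S2 and C9-S2 break. C3-C1 and C7-C9 rise to a double bond, and C1-C7 drops to a single bond. That much is bookkeeping. Three things cannot be read from the drawing: how high the path climbs, where along it the summit stands, and whether the two bonds to sulfur go in step.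

What could a forecaster working from these structures alone say about them? From the structures one would expect a single pericyclic event, with both carbon-sulfur bonds stretching as the sulfur dioxide leaves. The forecaster reasoned that the energy would pass one maximum and fall directly to the products, with no intermediate. It argued that the methyl and isobutyl groups were too alike to let one bond precede the other, so the two bonds should break in concert. The forecaster thought that both bonds would have to stretch before the diene conjugation paid back, so the transition state should sit midway. The forecaster guessed a figure for the barrier as well.

Each of these claims needs testing, and a sceptic takes them one at a time. An energy means nothing until its terms are fixed: barriers are counted from the minimum at the reactant end of the path; unless something else is named they are given in electronic energy, in the gas phase, at B3LYP-D3(BJ)/def2-SVP. The bonds need the same care, and here charges are IAO charges and bond orders are Wiberg bond orders in the IAO basis.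

The place to look is S2 and its two bonds to carbon. 2% into the stretch of the path in which the bonds change, the electronic energy at B3LYP-D3(BJ)/def2-SVP in the gas phase stands at 7.0 kcal/mol above the minimum at the reactant end of the path; C3-S2 is 1.88 Å long (bond order 0.71), C9-S2 is 1.85 Å long (0.72).

Where, then, does the summit of the path lie? In the calculation, the transition state comes at 51% of the stretch of the path in which the bonds change. The blind forecast that the transition state would be central holds: judged by how far the bond changes have come, the transition state is central.

How high is that summit? The calculation gives a barrier in electronic energy above the minimum at the reactant end of the path at B3LYP-D3(BJ)/def2-SVP in the gas phase that comes to 21.3 kcal/mol. A sceptic asks for that height from a second functional, and the recomputed figure is a barrier in electronic energy above the minimum at the reactant end of the path at ωB97M-V/def2-TZVP//B3LYP-D3(BJ)/def2-SVP in the gas phase that comes to 35.0 kcal/mol. Concerning the height, the blind forecast of 33.0 kcal/mol for the barrier in electronic energy above the minimum at the reactant end of the path at B3LYP-D3(BJ)/def2-SVP in the gas phase was 11.7 kcal/mol too high.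

Do the two bonds to sulfur keep pace? What has to be known is where each one stands in its own change. C3-S2 reaches half of its change at 44% of the stretch of the path in which the bonds change, and C9-S2 reaches half of its change at 53% of that stretch. The blind forecast that the two bonds would change together along the path is one that the numbers lean against: they put C3-S2 ahead, though not by enough on every measure for a firm call.

What remains of the two bonds to sulfur beyond the summit? 74% into the stretch of the path in which the bonds change, the electronic energy at B3LYP-D3(BJ)/def2-SVP in the gas phase stands at 16.6 kcal/mol above the minimum at the reactant end of the path; C3-S2 is 2.64 Å long (bond order 0.12), C9-S2 is 2.46 Å long (0.19).

One question is left: how many stages does the path have on its way to the products? The blind forecast that the path would run in one stage holds: the path runs in one stage.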